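The bonds to break in `COC(=O)[C@]1(NC(C)=O)C[C@H:4]2[C:3](=O)[O:5][C@@H:8]1[CH:6]=[CH:2]2>>O=[C:3]=[O:5].COC(=O)[C@]1(NC(C)=O)C[CH:4]=[CH:2][CH:6]=[CH:8]1` are C4-C3 and C8-O5, and between separate atoms nothing new has to be made. As drawn, from left to right, this step is a retro-Diels-Alder loss of carbon dioxide from the bicyclic adduct of a 2-pyrone and an alkene.

Walk round the starting material as a synthetic chemist does when planning a route. C4 and C8 are the two bridgeheads, and each carries one hydrogen. Three bridges join them, each two atoms long. The first is the ring ester: C3, the carbonyl carbon with its exocyclic oxygen, is bonded to C4 and to the ring oxygen O5, and O5 is bonded to C8. The second is the alkene, with C2 on C4 and C6 on C8; C2 and C6 each carry one hydrogen and nothing else. The third is saturated: a methylene on C4, bonded to a quaternary carbon on C8.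

That quaternary carbon holds the substituents of this molecule, a methyl ester and an acetamido group, both on the same carbon. Neither group sits on an atom whose bonds are being broken, but both are one carbon away from C8. On the other bridgehead, C4 has the plain methylene as its saturated neighbour. The two breaking bonds are also of different kinds: C4-C3 joins two carbons, and C8-O5 joins a carbon to the ring oxygen.

Now follow the atoms across the arrow. With C4-C3 and C8-O5 broken, the whole ester bridge leaves as carbon dioxide. C3 keeps its exocyclic oxygen and O5, and O5-C3 rises to a double bond. In the part that stays behind, C2-C6 drops to a single bond, while C4-C2 and C6-C8 each rise to a double bond.

What remains is a six-membered carbon ring with two double bonds joined through one single bond. The methylene and the quaternary carbon stay saturated, and the methyl ester and the acetamido group stay where they were. C4 and C8 are stereocentres on the left of the arrow and alkene carbons on the right, each still with its one hydrogen.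

At B3LYP-D3(BJ)/def2-SVP in the gas phase: electronic energies, counted from the minimum at the reactant end of the path; a bond's progress is the share made of its change in Wiberg bond order between the path's two ends. 29.9 kcal/mol is the barrier, -9.6 kcal/mol the reaction energy. At the saddle point C4-C3 measures 1.75 Å (bond order 0.63) and C8-O5 measures 2.22 Å (bond order 0.26). The 246 steps of its class, computed alike, have a median of 54% for how far the two breaking bonds have come at the saddle point, and eight of ten lie between 53% and 55%; here it is 52% on the mean: this step lies at the lower edge of that span, within a point of its end. Of these steps the half with a reaction energy of -9.5 kcal/mol or under has its saddle points at a median of 54%, the other half at 54%: within a point of each other: in this class the two halves do not part; this step is of the more downhill half. Its class beside two others computed alike, in the order of their median reaction energies; each gives that median and the median of how far the bonds have come at the saddle points: a Diels-Alder reaction with an alkyne as the dienophile, 78 steps: -54.9 kcal/mol, 29%; this step's class, 246 steps: -9.5 kcal/mol, 54%; a four-centre elimination of a hydrogen halide, 60 steps: +14.1 kcal/mol, 50%. Of every 100 steps of this step's class 0 have the bond in C4-C3's place further along at the saddle point, 100 the one in C8-O5's place, and in 0 the two are level or no call can be made; in this step C8-O5 is the further along. A next step of this step's class has one point to allow for around the class's median: eight of ten or more of its steps keep within that. This step's barrier is better taken from ωB97M-V/def2-TZVP, which on the same geometries gives 37.8 kcal/mol.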